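`C[CH:9]=[N+:1]=[N-:4].CCC[C:8]#[N:2]`

Student: What does putting a methoxymethyl group on C8 in place of a propyl group do to this ring closure?

Tutor: Begin with the ring of five atoms in which the bonds change: C9, N1, N4, N2 and C8. The propyl member is drawn as `C[CH:9]=[N+:1]=[N-:4].CCC[C:8]#[N:2]>>CCC[C:8]1=[N:2][N:4]=[N:1][C@@H:9]1C`, and the methoxymethyl member as `C[CH:9]=[N+:1]=[N-:4].COC[C:8]#[N:2]>>COC[C:8]1=[N:2][N:4]=[N:1][C@H:9]1C`. Read the labels in either drawing. C9 of the first molecule meets C8 of the second, and N4 of the first meets N2 of the second. The new bonds C9-C8 and N4-N2 form and close the ring. C9-N1 drops to a single bond, and C8-N2, a triple bond on the left, becomes a double bond.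

The one thing that differs is the group on C8, and C8 is itself an atom that gains a bond. The change sits directly on a reacting atom. Follow each group out from C8: past the first carbon comes an oxygen in methoxymethyl and another carbon in propyl.

Three questions are open. Does the swap touch the barrier, and by how much? Does it alter the transition state? Does it reach the end of the step as well?

Take the barrier. Unless something else is named, an energy here is an electronic energy at ωB97M-V/def2-TZVP on geometries from B3LYP-D3(BJ)/def2-SVP in the gas phase, and a barrier is counted from the separated molecules. In the calculation, from the methoxymethyl member to the propyl member the barrier in electronic energy above the separated molecules at ωB97M-V/def2-TZVP//B3LYP-D3(BJ)/def2-SVP in the gas phase goes up by 5.4 kcal/mol, from 15.4 kcal/mol to 20.8 kcal/mol.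

Now look at each member's transition state. Charges are IAO charges and bond orders are Wiberg bond orders in the IAO basis, at B3LYP-D3(BJ)/def2-SVP. As for the position on the path, the transition state is early in both members. Start from the group's own atom: how far has C9-C8 come in each member, and N4-N2 with it? What charges do C9, N4 and N2 carry, and how evenly do the bonds change? The two members are about the same in the mean share of their change in bond order that the two forming bonds have made, the charge on C9, the charge on N4, the charge on N2 and the synchronicity, all at the transition state.

Next comes C8, the atom that carries the group. At this atom, the charge on C8 at the transition state of the methoxymethyl member, 0.05 e, is more negative than that at the transition state of the propyl member, 0.08 e.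

Where does each member end up? The propyl member closes to `CCCC1=NN=N[C@@H]1C` and the methoxymethyl member to `COCC1=NN=N[C@H]1C`, each a five-membered ring. For the energy of that closure, the reaction energy in electronic energy between the separate, relaxed molecules of the two sides at ωB97M-V/def2-TZVP//B3LYP-D3(BJ)/def2-SVP in the gas phase for the propyl member, -16.3 kcal/mol, is higher than that for the methoxymethyl member, -19.6 kcal/mol.

One more look at the barriers: what do they come to with the method that supplied the geometries? The barrier in electronic energy above the separated molecules at B3LYP-D3(BJ)/def2-SVP in the gas phase for the methoxymethyl member, 11.6 kcal/mol, is lower than that for the propyl member, 17.4 kcal/mol.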